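How high is the barrier in this reaction, and how close did a blind forecast come?

Let us take it slowly, beginning with what the forecaster had in hand. It could see the structures, the bonds that change, the level and the medium. It could see no number from the calculation. Here is what it saw:

`c1c(cccc1)[C@]1([N:4]2CCCCC2)CCCNC1=O.[CH2:5]([Cl:1])C(=O)NC>>C1CC[N+:4]([C@]2(c3ccccc3)C(NCCC2)=O)(CC1)[CH2:5]C(=O)NC.[Cl-:1]`

The drawing shows a displacement of halide from an alkyl halide by a tertiary amine.

Read the labels off the drawing. N4 is the tertiary ring nitrogen of the substrate, and C5 is the methylene carbon of the chloroacetamide, bonded to Cl1. N4-C5 forms and C5-Cl1 breaks. In the product N4 carries a positive formal charge, and Cl1 leaves as chloride.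

Now the forecaster's reasoning. The forecaster reasoned that the step creates charge with nothing around to stabilize it, so the barrier should be high. The forecaster reasoned that the amide carbonyl next to C5 should ease the attack there. It thought that an amide hydrogen might hold the departing chloride and give some relief. On the other side, the forecaster reasoned that N4 is shielded by its fully substituted neighbour. That should raise the barrier and keep the forming bond long. The forecaster also thought that the neighbouring carbonyl would make N4 somewhat less basic. From this balance the forecaster inferred one figure for the barrier. It expected N4-C5 to stay clearly longer than its final length, and it expected C5-Cl1 to be stretched well beyond its normal length.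

Now for the calculation.

The neural network potential OrbMol v2 supplied structures and energies.

The scale is gas-phase electronic energy, from the complex of the two partners, if nothing else is said.

The calculation returns a 37.3 kcal/mol barrier for this step. The blind guess of 28.0 kcal/mol for the barrier came out 9.3 kcal/mol too low. A single starting conformer stands behind the barrier.

The geometry around C5 comes next, with N4-C5-Cl1 at 170° at the saddle point. Bond orders (Wiberg) and charges are those of GFN2-xTB. The two changing bonds show N4-C5 with a bond order of 0.40 in the transition state and C5-Cl1 with a bond order of 0.44. Between the two partners, the substrate has given up charge at the saddle point, and the chloroacetamide has taken up charge at the transition state.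

Now the distances, beginning with the forming bond. The optimised structures have N4-C5 at 2.03 Å at the transition state and N4-C5 measuring 1.53 Å in the path's last minimum. The blind forecast of 2.02 Å for N4-C5 in the transition structure turned out 0.01 Å too short.

The breaking bond has C5-Cl1 measuring 1.79 Å in the path's first minimum and C5-Cl1 measuring 2.38 Å at the saddle point. The forecast of 2.40 Å for C5-Cl1 proved 0.02 Å too long. The potential was built to copy ωB97M-V/def2-TZVPD.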